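The forecaster in this case had the drawn structures, the list of bonds that change, the level and the medium in front of it; it had no energy, no length and no bond order from the calculation. The reaction as drawn is `[cH:9]1[cH:4][n:7][n:3][cH:8][n:11]1.C[CH:1]=[CH2:2]>>C[C@@H:1]1[C@@H:8]2[N:3]=[N:7][C@@H:4]([CH:9]=[N:11]2)[CH2:2]1`.

As drawn, from left to right, this step is a Diels-Alder reaction of an azine with an alkene.

Partner A is `[cH:9]1[cH:4][n:7][n:3][cH:8][n:11]1`, which bears N3, C4, N7, C8, C9 and N11, and partner B is `[CH2:2]=[CH:1]C`, which bears C1 and C2. Partner A is a six-membered ring with three nitrogen atoms: N3 and N7 are neighbours, and N11 lies between C8 and C9. C8 is bonded to N3 and N11, and C4 is bonded to N7 and C9. Partner B carries a methyl group on C1, and C2 is its methylene end. Two bonds form, C4-C2 and C8-C1, so C4 and C8 end up joined by three two-atom bridges: N3 and N7, N11 and C9, C1 and C2. In the drawn product N7-N3 rises to a double bond and C9-N11 rises to a double bond, while C4-N7, N3-C8, C9-C4, C8-N11 and C2-C1 each drop to a single bond.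

From these structures, the forecaster reasoned that electrons would flow from the alkene into the ring. It reasoned that the barrier would depend on the donor power of the alkene and on the electrophilicity of the two ring termini. The forecaster judged partner B a weakly activated alkene, and it judged the pairing with an uncharged ring to be sluggish. The forecaster inferred a value for the barrier above the complex from this sluggishness. The forecaster reasoned that the ring would have to give up its delocalization before bonding grew strong. It concluded that the transition state should be central. The forecaster assumed that the methyl group on C1 would hold back the C8-C1 contact. The C4-C2 contact should then be the shorter one at the transition state, and C8-C1 should be noticeably longer.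

The calculation locates a saddle point with a single imaginary frequency of 483i cm-1. The optimised structure has C4-C2 measuring 2.12 Å at the transition state. The forecast of 2.15 Å for C4-C2 was 0.03 Å too long, which counts as a hit. The other forming bond shows C8-C1 measuring 2.16 Å. The forecast of 2.32 Å for C8-C1 was 0.16 Å too long. C4-C2 at the transition state, 2.12 Å, is shorter than C8-C1, 2.16 Å. For scale, the path ends with C4-C2 measuring 1.56 Å at the product end of the path and C8-C1 measuring 1.57 Å.

Lengths alone leave open how much bonding has developed, and that is a matter of bond orders; here charges are IAO charges and bond orders are Wiberg bond orders in the IAO basis, at B3LYP-D3(BJ)/def2-SVP. The bond order of C4-C2 at the transition state, 0.41, and that of C8-C1, 0.37, are about the same. C4-C2 stands at 43% of its change in bond order at the transition state, and C8-C1 stands at 40% of its change in bond order. The two forming bonds have made 42% of their change in bond order on average. On the look of the saddle point, the blind forecast that the transition state would be central holds: the transition state is central. Along the path C4-C2 and C8-C1 change together, and at the transition state, C4-C2 and C8-C1 are about equally far along. The structure has a synchronicity of 0.96 at the transition state, and the path runs in one stage. The ring of partner A comes next, with an N7-N3 bond order of 1.63 at the transition state and a C9-N11 bond order of 1.63. Its other ring bonds show a C4-N7 bond order of 1.24, an N3-C8 bond order of 1.22 and a C9-C4 bond order of 1.20. Partner B contributes a C2-C1 bond order of 1.47.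

The question of height now arises. Unless something else is named, an energy here is a free energy (harmonic, 1 M) at ωB97M-V/def2-TZVP on geometries from B3LYP-D3(BJ)/def2-SVP in the gas phase, and a barrier is counted from the complex of the two partners. The step comes with a -7.4 kcal/mol reaction energy in free energy (harmonic, 1 M) between the minima at the two ends of the path at ωB97M-V/def2-TZVP//B3LYP-D3(BJ)/def2-SVP in the gas phase. The next matter is what each partner pays in distortion to reach the saddle-point geometry. The electronic distortion energy of partner B at B3LYP-D3(BJ)/def2-SVP in the gas phase, 11.5 kcal/mol, is smaller than that of partner A, 23.2 kcal/mol. The 23.2 kcal/mol of electronic energy to distort partner A, the 11.5 kcal/mol of electronic energy to distort partner B and the electronic interaction energy of -18.6 kcal/mol between them add up to the barrier of 16.1 kcal/mol in electronic energy above the separated molecules at B3LYP-D3(BJ)/def2-SVP in the gas phase. The climb from the complex comes out as a 28.6 kcal/mol barrier in free energy (harmonic, 1 M) above the complex of the two partners at ωB97M-V/def2-TZVP//B3LYP-D3(BJ)/def2-SVP in the gas phase. The blind forecast of 31.0 kcal/mol for the barrier in free energy (harmonic, 1 M) above the complex of the two partners at ωB97M-V/def2-TZVP//B3LYP-D3(BJ)/def2-SVP in the gas phase was 2.4 kcal/mol too high.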